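Student: How close can somebody come to the transition state of this ring-forming step with nothing but the drawn structures to go on?

Let us begin with what the forecaster had on the desk. It saw the two reactants and the product as drawn, the list of bonds that change, and the level and medium for which an answer was wanted. It saw no energy, no length and no bond order from the calculation. To fix the names, partner A is `[CH2:5]=[CH:9][C:1](=[CH2:4])Br`, which bears C1, C4, C5 and C9, and partner B is `C[C:2]1=[CH:8]CCC1=O`, which bears C2 and C8. The whole step, with labels on the reacting atoms, is `Br[C:1]([CH:9]=[CH2:5])=[CH2:4].C[C:2]1=[CH:8]CCC1=O>>C[C@:2]12C(=O)CC[C@H:8]1[CH2:4][C:1](Br)=[CH:9][CH2:5]2`.

Read the drawing before anything else. Partner A is a chain of four carbons with two double bonds, and the bromine stands on C1. Partner B is a five-membered ring with a ketone, and its ring double bond joins C2 and C8. C2 bears the methyl group and is bonded to the carbonyl carbon, while C8 bears one hydrogen. In the product a six-membered ring is fused to the five-membered one. C5-C2 forms and C4-C8 forms. C9-C1 rises to a double bond. C5-C9 drops to a single bond, C1-C4 drops to a single bond, and C2-C8 drops to a single bond. C2 ends up with four carbon neighbours.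

Now the forecaster's line of thought. The forecaster reasoned that C8 is the open end of the ring double bond and the end that pulls hardest on an approaching carbon terminus, so C4 should come close to it. It reasoned that C2 would keep C5 at a greater distance, because C2 already carries the methyl group and the carbonyl carbon and would feel a weaker electronic pull. The forecaster thought that the bromine next to C4 would make C4 the more nucleophilic terminus. From this it expected two unequal distances at the saddle point. For the barrier, the forecaster argued that a substituted cyclic double bond should react reluctantly, and that bringing two free molecules into one would cost entropy. On the position of the saddle point, the forecaster judged that the closer contact would be about midway in its formation and the other contact would be less so, and it concluded that the transition state would be central.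

So much for the reasoning from the drawings; next comes the optimised saddle point, where the reacting atoms form a ring of six atoms in the endo shape, and it has a single imaginary frequency of 485i cm-1. Take the contact at the methyl-bearing carbon to start with: the geometry shows C5-C2 measuring 2.43 Å at the transition state. The forecast of 2.55 Å for C5-C2 is 0.12 Å longer than the calculated value and counts as a hit. At the other end of partner A, the same structure has C4-C8 measuring 2.10 Å. For that distance, the forecast of 2.15 Å for C4-C8 is 0.05 Å longer than the calculated value and counts as a hit.

Lengths tell where the atoms stand; bond orders tell how much bonding is there. A word on definitions is needed here: the bond orders are of Wiberg's kind, in the IAO basis and the charges are IAO charges, at B3LYP-D3(BJ)/def2-SVP. Between the two new contacts, the bond order of C4-C8 at the transition state, 0.45, is larger than that of C5-C2, 0.26. Measured against the whole change that each bond has to go through, C5-C2 stands at 26% of its change in bond order at the transition state, and C4-C8 stands at 46% of its change in bond order. Across the pair, on average the two forming bonds stand at 36% of their change in bond order. As to where the saddle point lies along the way from reactants to product, the blind forecast that the transition state would be central does not hold: the saddle point is early.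

That leaves the height of the climb, and a convention has to be stated before any energy: unless something else is named, an energy here is a free energy (low modes after Grimme, 1 M) at B3LYP-D3(BJ)/def2-TZVP on geometries from B3LYP-D3(BJ)/def2-SVP in the gas phase, and a barrier is counted from the separated molecules. The product side comes out with a reaction energy of -13.6 kcal/mol in free energy (low modes after Grimme, 1 M) between the separate, relaxed molecules of the two sides at B3LYP-D3(BJ)/def2-TZVP//B3LYP-D3(BJ)/def2-SVP in the gas phase. How much the choice of method matters can be seen on one and the same geometry: with the saddle point and the minima on both sides kept as optimised at B3LYP-D3(BJ)/def2-SVP, the barrier in free energy (low modes after Grimme, 1 M) above the separated molecules in the gas phase comes to 28.1 kcal/mol at B3LYP-D3(BJ)/def2-SVP, 26.4 kcal/mol at PBE0-D3(BJ)/def2-SVP, 29.8 kcal/mol at PBE0-D3(BJ)/def2-TZVP, 35.7 kcal/mol at ωB97X-D/def2-TZVP and 32.5 kcal/mol at B3LYP-D3(BJ)/def2-TZVP. On this energy, the blind forecast of 29.5 kcal/mol for the barrier in free energy (low modes after Grimme, 1 M) above the separated molecules at B3LYP-D3(BJ)/def2-TZVP//B3LYP-D3(BJ)/def2-SVP in the gas phase lies 3.0 kcal/mol under the calculated value. With the geometries unchanged, a better level, ωB97M-V/def2-TZVP, gives this step a reaction energy of -23.2 kcal/mol in free energy.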